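Notes to self on the cycloaddition `CC[C:4]#[N+:8][O-:9].CC[C:2](C)=[CH2:6]>>CC[C:4]1=[N:8][O:9][CH2:6][C@:2]1(C)CC`. Start with what sits where. In `CC[C:4]#[N+:8][O-:9]` the carbon C4 carries an ethyl group and is triply bonded to N8, which bears the formal positive charge; O9 at the end bears the formal negative charge and has nothing else attached. In `CC[C:2](C)=[CH2:6]` the two alkene carbons are unlike: C2 carries a methyl and an ethyl group, while C6 is a plain methylene end with only hydrogens.

The product `CC[C:4]1=[N:8][O:9][CH2:6][C@:2]1(C)CC` tells which end meets which. C4-C2 forms and O9-C6 forms, two new bonds in the same step. As drawn, C4-N8 drops to a double bond and C2-C6 drops to a single bond. The formal charges on N8 and O9 are gone in the product. C2 ends up with four different carbon neighbours: methyl, ethyl, C4 and C6, which is where the stereocentre in the drawn product comes from. The product ring as drawn holds five atoms.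

At the saddle point the reacting atoms C4, N8, O9, C6 and C2 form a ring of five atoms. The saddle point and the minima on both sides were optimised at B3LYP-D3(BJ)/def2-SVP in the gas phase; every other level below is a single point on those same structures.

Questions to keep open while reading on. How high is the barrier at the geometry's own level? What does each other level give for it, and what for the reaction energy?

Convention for these notes: unless something else is named, an energy here is an electronic energy at B3LYP-D3(BJ)/def2-SVP in the gas phase, and a barrier is counted from the separated molecules.

For the geometry's own level the calculation finds a barrier of 13.2 kcal/mol in electronic energy above the separated molecules at B3LYP-D3(BJ)/def2-SVP in the gas phase. The product side comes with a reaction energy in electronic energy between the separate, relaxed molecules of the two sides at B3LYP-D3(BJ)/def2-SVP in the gas phase that comes to -41.0 kcal/mol.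

Now the single points, one name after another. One family with two basis sets opens the round. This single point shows a barrier of 17.8 kcal/mol in electronic energy above the separated molecules at ωB97X-D/6-311+G(d,p)//B3LYP-D3(BJ)/def2-SVP in the gas phase. Against the starting level, going from B3LYP-D3(BJ)/def2-SVP to ωB97X-D/6-311+G(d,p)//B3LYP-D3(BJ)/def2-SVP, in electronic energy in the gas phase, raises the barrier, counted from the separated molecules, by 4.6 kcal/mol. Its product side has a reaction energy in electronic energy between the separate, relaxed molecules of the two sides at ωB97X-D/6-311+G(d,p)//B3LYP-D3(BJ)/def2-SVP in the gas phase that comes to -45.0 kcal/mol.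

Next basis set, where the computed result is a barrier of 19.8 kcal/mol in electronic energy above the separated molecules at ωB97X-D/def2-TZVP//B3LYP-D3(BJ)/def2-SVP in the gas phase. For the shift, going from B3LYP-D3(BJ)/def2-SVP to ωB97X-D/def2-TZVP//B3LYP-D3(BJ)/def2-SVP, in electronic energy in the gas phase, raises the barrier, counted from the separated molecules, by 6.6 kcal/mol. Alongside stands a reaction energy in electronic energy between the separate, relaxed molecules of the two sides at ωB97X-D/def2-TZVP//B3LYP-D3(BJ)/def2-SVP in the gas phase that comes to -42.8 kcal/mol.

One entry remains, and it yields a barrier of 18.0 kcal/mol in electronic energy above the separated molecules at ωB97M-V/def2-TZVP//B3LYP-D3(BJ)/def2-SVP in the gas phase. Its product side has a reaction energy in electronic energy between the separate, relaxed molecules of the two sides at ωB97M-V/def2-TZVP//B3LYP-D3(BJ)/def2-SVP in the gas phase that comes to -47.1 kcal/mol. As for its shift, going from B3LYP-D3(BJ)/def2-SVP to ωB97M-V/def2-TZVP//B3LYP-D3(BJ)/def2-SVP, in electronic energy in the gas phase, raises the barrier, counted from the separated molecules, by 4.8 kcal/mol.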